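`Cl[C:9](=[CH2:2])[CH2:6][N:8]=[N+:5]=[N-:4]`

The bond to be made is N4-C2 and the bond to be broken is N8-C6, in this step: `Cl[C:9](=[CH2:2])[CH2:6][N:8]=[N+:5]=[N-:4]>>Cl[C:9]([CH2:2][N:4]=[N+:5]=[N-:8])=[CH2:6]`. On the left, the chain of three nitrogens N8, N5, N4 hangs from C6 through N8, and N4 stands free at the open end. C9 carries the chlorine and a double bond to C2. On the right, the chain hangs from C2 through N4, N8 is the open end, and the double bond from C9 runs to C6. So C9-C2 drops to a single bond and C6-C9 rises to a double bond. N5 stays the middle atom of the chain, and the chlorine stays on C9.

What kind of step is this? The step drawn here, read from left to right, is a [3,3]-sigmatropic shift of an allylic azide (Winstein rearrangement). The molecules on the two sides of this step are the same, though atoms have changed places: the step is degenerate.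

At which level were these structures found? The saddle point and the minima on both sides were optimised at B3LYP-D3(BJ)/def2-SVP, and the other levels are single points on those geometries. Two questions are open. What does each change of level do to the barrier? And how high is the barrier at each level?

What follows is electronic energy at B3LYP-D3(BJ)/def2-SVP in the gas phase, with each barrier counted from the reactant at its lowest located minimum, wherever nothing else is named. Three other levels stand beside the geometry's own, and two of them keep its basis set. For the first of these two, in electronic energy in the gas phase, the change from B3LYP-D3(BJ)/def2-SVP to B3LYP/def2-SVP//B3LYP-D3(BJ)/def2-SVP raises the barrier, counted from the reactant at its lowest located minimum, by 1.8 kcal/mol. For the second, in electronic energy in the gas phase, the change from B3LYP-D3(BJ)/def2-SVP to ωB97X-D/def2-SVP//B3LYP-D3(BJ)/def2-SVP raises the barrier, counted from the reactant at its lowest located minimum, by 5.8 kcal/mol. The third level brings another basis set as well, and there in electronic energy in the gas phase, the change from B3LYP-D3(BJ)/def2-SVP to M06-2X/6-311+G(d,p)//B3LYP-D3(BJ)/def2-SVP raises the barrier, counted from the reactant at its lowest located minimum, by 1.5 kcal/mol.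

Now the heights themselves, taken level by level in that order. The geometry's own level comes to a barrier of 27.4 kcal/mol above the reactant at its lowest located minimum, in electronic energy at B3LYP-D3(BJ)/def2-SVP in the gas phase. The first single point gives a barrier of 29.2 kcal/mol above the reactant at its lowest located minimum, in electronic energy at B3LYP/def2-SVP//B3LYP-D3(BJ)/def2-SVP in the gas phase. The second yields a barrier of 33.2 kcal/mol above the reactant at its lowest located minimum, in electronic energy at ωB97X-D/def2-SVP//B3LYP-D3(BJ)/def2-SVP in the gas phase. The third arrives at a barrier of 28.9 kcal/mol above the reactant at its lowest located minimum, in electronic energy at M06-2X/6-311+G(d,p)//B3LYP-D3(BJ)/def2-SVP in the gas phase.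

What lies between the two ends of the step? The geometry's own level has a reaction energy of 0.0 kcal/mol between the reactant and the product, each at its lowest located minimum, in electronic energy at B3LYP-D3(BJ)/def2-SVP in the gas phase. The first single point has a reaction energy of 0.0 kcal/mol between the reactant and the product, each at its lowest located minimum, in electronic energy at B3LYP/def2-SVP//B3LYP-D3(BJ)/def2-SVP in the gas phase. The second gives a reaction energy of 0.0 kcal/mol between the reactant and the product, each at its lowest located minimum, in electronic energy at ωB97X-D/def2-SVP//B3LYP-D3(BJ)/def2-SVP in the gas phase. The third gives a reaction energy of 0.0 kcal/mol between the reactant and the product, each at its lowest located minimum, in electronic energy at M06-2X/6-311+G(d,p)//B3LYP-D3(BJ)/def2-SVP in the gas phase.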